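The forecaster could see the structures, the bonds that change, the level, the medium and what was asked; it could see no energy, no distance and no bond order. The reaction before it was `COC(=O)C[N+:6](=[CH2:4])[O-:1].CC[C:2](C)=[CH2:7]>>CC[C@:2]1(C)[CH2:4][N:6](CC(=O)OC)[O:1][CH2:7]1`. As drawn, from left to right, this step is a 1,3-dipolar cycloaddition of a nitrone to an alkene. Partner A is `[CH2:4]=[N+:6]([O-:1])CC(=O)OC`, which bears O1, C4 and N6, and partner B is `[CH2:7]=[C:2](C)CC`, which bears C2 and C7.

In partner A, N6 carries a double bond to the methylene carbon C4, a single bond to O1, which bears the formal negative charge, and a methylene group that leads to the ester group. In partner B, C2 carries a methyl group and an ethyl group and is double-bonded to the terminal methylene carbon C7. Two bonds form, C4-C2 and O1-C7, and they close a five-membered ring of C2, C4, N6, O1 and C7. C4-N6 and C2-C7 each drop to a single bond, and C2 becomes a quaternary ring carbon.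

The forecaster reasoned that the two alkyl groups would make partner B the electron-rich side. It reasoned that the ester group one carbon away from N6 would leave partner A slightly electron-poor. The forecaster expected the filled orbital of partner B and the empty orbital of partner A to form the leading interaction. The forecaster thought that joining C4 to the substituted carbon C2 would be the less natural pairing, and it expected a barrier raised by that pairing. The forecaster judged that the ethyl and methyl groups on C2 would keep C4-C2 the longer contact, and it expected O1-C7 to be the tighter one. Both forming bonds should still stand distant from their final lengths. The forecaster concluded that the transition state would be central.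

The calculation locates a transition state with a single imaginary frequency of 398i cm-1. The path has a single stage. At this transition state the five reacting atoms form a ring, and the shape is exo.

The height of the climb comes next, and what follows is electronic energy at ωB97M-V/def2-TZVP on geometries from B3LYP-D3(BJ)/def2-SVP in the gas phase, with each barrier counted from the separated molecules, wherever nothing else is named. For this step the computed climb is a barrier of 16.3 kcal/mol in electronic energy above the separated molecules at ωB97M-V/def2-TZVP//B3LYP-D3(BJ)/def2-SVP in the gas phase. The blind forecast of 15.5 kcal/mol for the barrier in electronic energy above the separated molecules at ωB97M-V/def2-TZVP//B3LYP-D3(BJ)/def2-SVP in the gas phase lies 0.8 kcal/mol under the calculated value and counts as a hit. The step as a whole has a reaction energy that comes to -35.5 kcal/mol in electronic energy between the separate, relaxed molecules of the two sides at ωB97M-V/def2-TZVP//B3LYP-D3(BJ)/def2-SVP in the gas phase.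

Now the geometry of the two new contacts. The optimised structure has a C4-C2 distance of 2.16 Å at the transition state, and the path ends with a C4-C2 distance of 1.56 Å at the product end of the path. The blind forecast of 2.35 Å for C4-C2 at the transition state is 0.19 Å longer than the calculated value. At the oxygen end, the same structure has an O1-C7 distance of 2.15 Å, and the path ends with an O1-C7 distance of 1.43 Å at the product end of the path. The blind forecast of 2.05 Å for O1-C7 at the transition state is 0.10 Å shorter than the calculated value and counts as a hit. Of the stretching of the two forming bonds in the imaginary mode, C4-C2 makes up 61%.

How far has the bonding come at this point? The bond orders are of Wiberg's kind, in the IAO basis and the charges are IAO charges, at B3LYP-D3(BJ)/def2-SVP. The two new contacts appear as C4-C2 with a bond order of 0.39 at the transition state and O1-C7 with a bond order of 0.35. The bonds already present in the partners stand as C4-N6 with a bond order of 1.35, C2-C7 with a bond order of 1.50 and N6-O1 with a bond order of 1.21. C4-C2 stands at 41% of its change in bond order, and O1-C7 stands at 36% of its change in bond order. The two forming bonds have made 39% of their change in bond order on average. The blind forecast that the transition state would be central does not hold: this is an early transition state.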